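Groups on the reacting atoms, straight off the drawing: `CN(C)C(=O)[N-:1]/[N+:3](C)=[N:9]/C.C[C:6]#[CH:8]>>CN(C)C(=O)[N:1]1[N:3](C)[N:9](C)[CH:8]=[C:6]1C`.

As drawn, from left to right, this step is a 1,3-dipolar cycloaddition of an azimine to an alkyne.

N1 carries the carbonyl carbon of a dimethylamide group, N3 and N9 carry one methyl group each, C6 carries a methyl group, and C8 carries one hydrogen. The azimine `C/[N:9]=[N+:3](\C)[N-:1]C(=O)N(C)C` is an open chain of three nitrogens: N1 has the formal negative charge, N3 has the formal positive charge, and N9-N3 is drawn as a double bond. Its partner, propyne `[CH:8]#[C:6]C`, has the triple bond C8-C6, with C8 as the terminal carbon. The product side holds one neutral molecule, `C[C:6]1=[CH:8][N:9](C)[N:3](C)[N:1]1C(=O)N(C)C`, a five-membered ring of three nitrogens and two carbons. Two bonds form: N9-C8 and N1-C6. Each joins an end of the nitrogen chain to an end of the alkyne. N9-N3 drops to a single bond. C8-C6 is a double bond on the product side, the only double bond in the ring. N9 has three single bonds in the product, to N3, C8 and its methyl group. N1 also has three, to N3, C6 and the carbonyl carbon, and its formal charge is gone, as is the one on N3.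

Both levels are run on one set of geometries, from B3LYP-D3(BJ)/def2-SVP; all energies are electronic energies in the gas phase; reaction energies are differences between the separate, relaxed molecules of the two sides. At M06-2X/def2-TZVP this step's reaction energy is -55.3 kcal/mol; at ωB97M-V/def2-TZVP it is -57.8 kcal/mol; that is a shift of -2.5 kcal/mol. For this class (413 counted steps), the median shift is -2.8 kcal/mol, with eight of ten between -3.7 kcal/mol and -1.8 kcal/mol; this step is among those counted and lies inside that span. As to a further step of the class, the estimate of the reaction energy at ωB97M-V/def2-TZVP is the value at M06-2X/def2-TZVP less 2.8 kcal/mol, with a margin of 1.0 kcal/mol, as far as that span reaches from the median; what the margin covers is the shift's spread among the counted steps, not the error of either level. For this step the rule yields -55.3 kcal/mol less 2.8 kcal/mol, that is -58.1 kcal/mol; the calculation at ωB97M-V/def2-TZVP has -57.8 kcal/mol, 0.3 kcal/mol away, inside the margin.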